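Look at the bonds that have to be made and broken in `FC(F)(F)[C:2]([CH:6]=[CH2:8])=[O:7].C1C[CH:4]=[CH:5]O1>>FC(F)(F)[C:2]1=[CH:6][CH2:8][C@H:5]2OCC[C@H:4]2[O:7]1`: C8-C5 and O7-C4 form, and no bond breaks. The step drawn here, read from left to right, is a hetero-Diels-Alder reaction of a heterodiene with an alkene.

What is the left-hand molecule? It is a vinyl ketone. The carbonyl carbon C2 is doubly bonded to O7 and singly bonded to a trifluoromethyl group and to C6. C6 bears one hydrogen and is doubly bonded to C8, a terminal methylene carbon. The four atoms O7, C2, C6 and C8 make up the heterodiene, and its two ends are O7 and C8.

And the right-hand molecule? It is a dihydrofuran, a five-membered ring with one oxygen and a double bond between C4 and C5. C5 is bonded to the ring oxygen, C4 to a ring methylene group, and each bears one hydrogen.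

Where does each end of the heterodiene go? You join C8 to C5, the carbon beside the ring oxygen, and O7 to C4. What happens to the drawn double bonds? C2-O7 drops to a single bond, C8-C6 drops to a single bond, C5-C4 drops to a single bond, and C6-C2 rises to a double bond. The transition state in the calculation is exo, and at that saddle point the reacting atoms form a ring of six atoms.

What is new in the product? You now have a six-membered ring of O7, C2, C6, C8, C5 and C4, fused to the old five-membered ring at C5-C4. C4 now bears O7, C5 now bears C8, and both are stereocentres.

Barriers from the separated molecules, in electronic energy, in the gas phase, on geometries optimised at B3LYP-D3(BJ)/def2-SVP.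

13.0 kcal/mol at B3LYP-D3(BJ)/def2-SVP, 16.8 kcal/mol at B3LYP-D3(BJ)/def2-TZVP: this step's barrier moves by +3.8 kcal/mol between the two.

In its class, 153 steps computed alike, the same change comes to +3.8 kcal/mol in the median and to between +3.0 kcal/mol and +4.5 kcal/mol in eight of ten: this step lies inside that span.

Add the class's median to a barrier at B3LYP-D3(BJ)/def2-SVP: in eight of ten or more of these steps the sum lay within 0.8 kcal/mol of the barrier at B3LYP-D3(BJ)/def2-TZVP; on a next step of the class allow for as much.

For this step too the sum came within the allowance: 16.8 kcal/mol, 0.0 kcal/mol from its barrier at B3LYP-D3(BJ)/def2-TZVP.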